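`[BH3-:6][NH3+:9].C[C:2](C)=[N:4]c1ccccc1Cl`

Two methyl groups sit on C2 and a chlorophenyl ring on N4 in `[BH3-:6][NH3+:9].C[C:2](C)=[N:4]c1ccccc1Cl>>[BH2:6][NH2:9].C[CH:2](C)[NH:4]c1ccccc1Cl`, with the chlorine on the ring carbon next to the one bonded to N4. As drawn, from left to right, this step is a transfer of two hydrogens from an amine borane to an imine.

What stands on the left? The amine borane has B6 bonded to N9, three hydrogens on each of these atoms, a formal negative charge on B6 and a formal positive charge on N9. H6 is one of the hydrogens on B6, and H9 is one of those on N9. The imine has a double bond between C2 and N4.

What stands on the right? One molecule has B6 bonded to N9, with two hydrogens on each atom and no formal charges. The other is an amine: C2 bears the two methyl groups, the former H6 and N4, and N4 bears C2, the former H9 and the chlorophenyl ring.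

Which bonds change? H6-C2 forms and B6-H6 breaks, as H6 passes from boron to carbon. H9-N4 forms and H9-N9 breaks, as H9 passes from one nitrogen to the other. C2-N4 drops to a single bond.

The geometries come from B3LYP-D3(BJ)/def2-SVP and stay the same at both levels; each reaction energy is taken between the separate, relaxed molecules of the two sides; the energies are electronic, in the gas phase. This step's reaction energy reads -30.0 kcal/mol at B3LYP-D3(BJ)/def2-SVP and -28.5 kcal/mol at B3LYP-D3(BJ)/def2-TZVP, a shift of +1.5 kcal/mol. In this class, with 127 steps counted, the median shift is +1.1 kcal/mol and eight of ten fall between +0.5 kcal/mol and +1.8 kcal/mol; among those counted, this step lies inside that span. On a further step of the class, the estimate of the reaction energy at B3LYP-D3(BJ)/def2-TZVP is the value at B3LYP-D3(BJ)/def2-SVP plus 1.1 kcal/mol, usually to within 0.7 kcal/mol, as far as that span reaches from the median; that margin is on the change of level alone. For this step the rule yields -30.0 kcal/mol plus 1.1 kcal/mol, that is -28.9 kcal/mol; the calculation at B3LYP-D3(BJ)/def2-TZVP has -28.5 kcal/mol, 0.4 kcal/mol away, inside the margin.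

How often such an estimate holds was counted on some computed cases of the class; for further cases it may hold less often.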